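This case begins at the reactant end of the path, where every bond is still as drawn in the two reactants, and the reaction under discussion is `C[CH2:5]O.C=[CH:1][NH:9]N>>C=[CH:1][CH:5](C)O.N[NH2:9]`. In the first reactant, C5 is the carbon that carries the hydroxyl group and the methyl group, and H5 is one of its two hydrogens. In the second reactant, C1 is the inner carbon of the vinyl group, joined by a double bond to a methylene end and by a single bond to N9, which is in turn joined to an amino nitrogen. Comparing the two sides of the arrow, C5-C1 forms, H5-N9 forms, C5-H5 breaks and N9-C1 breaks. In net terms, H5 passes from C5 to N9, and the vinyl group passes from N9 to C5. The double bond of the vinyl group stands on both sides of the arrow. At the transition state the reacting atoms C5, H5, N9 and C1 form a ring of four atoms, with the four changing bonds as its sides.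

The drawn structures fix which bonds change; the height of the path and the sequence of the changes are matters for the calculation. Several questions are open. Where on the path does the transition state lie? How high is it? Do the bonds change together, or one after the other? Does the path pass through one stage or several?

What follows is electronic energy at B3LYP-D3(BJ)/def2-SVP in the gas phase wherever nothing else is named, with each barrier counted from the complex of the two partners. The bond orders are of Wiberg's kind, in the IAO basis and the charges are IAO charges.

Near the start of the stretch in which the bonds change, the distances to watch are those from H5 to N9 and from C5 to C1. At 1% of the stretch of the path in which the bonds change the electronic energy at B3LYP-D3(BJ)/def2-SVP in the gas phase is 23.2 kcal/mol above the complex of the two partners, with C5-C1 at 2.73 Å (bond order 0.00), H5-N9 at 1.79 Å (0.05), C5-H5 at 1.08 Å (0.87), N9-C1 at 1.42 Å (1.06).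

The next place to look is the top of the energy profile. Where does the transition state lie? The transition state lies at 27% of the stretch of the path in which the bonds change, and judged by how far the bond changes have come, the transition state is central. In the ring at that saddle point, the two bonds at H5 and the two bonds at C1 are the ones to compare. At 27% of the stretch of the path in which the bonds change the electronic energy at B3LYP-D3(BJ)/def2-SVP in the gas phase is 88.0 kcal/mol above the complex of the two partners, with C5-C1 at 2.42 Å (bond order 0.25), H5-N9 at 1.05 Å (0.77), C5-H5 at 2.11 Å (0.07), N9-C1 at 1.49 Å (0.91). At 27% of that stretch the path is not yet at its end: the energy there lies 81.8 kcal/mol above the minimum at the product end of the path. The calculation finds a 6.2 kcal/mol reaction energy in electronic energy between the minima at the two ends of the path at B3LYP-D3(BJ)/def2-SVP in the gas phase.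

How high is the transition state? The calculation gives a barrier of 88.0 kcal/mol in electronic energy above the complex of the two partners at B3LYP-D3(BJ)/def2-SVP in the gas phase, with a barrier of 89.3 kcal/mol in electronic energy above the complex of the two partners at ωB97M-V/def2-TZVP//B3LYP-D3(BJ)/def2-SVP in the gas phase right beside it.

Now the sequence around the ring. For the two bonds at H5, along the path C5-H5 and H5-N9 change together. Turning to C5, along the path C5-H5 changes before C5-C1, and turning to C1, along the path C5-C1 changes before N9-C1. Where does each bond reach the midpoint of its change? C5-H5 reaches half of its change at 18% of the stretch of the path in which the bonds change, and H5-N9 reaches half of its change at 19% of that stretch. C5-C1 reaches half of its change at 45% of that stretch, and N9-C1 reaches half of its change at 80% of that stretch.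

And the number of stages? The path has a single stage.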